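A: Here are the structures as drawn: `CC(=O)OC[C:1]1=[CH:7][CH:3]=[CH:5][C@@H:4]1[SiH3:6]>>CC(=O)OC[C:1]1=[CH:4][C@@H:5]([SiH3:6])[CH:3]=[CH:7]1`. The forecaster pictured the silicon sliding from C4 to C5 and bridging both carbons symmetrically at the transition state.

B: As drawn, from left to right, this step is a [1,5]-sigmatropic shift of a silyl group around a cyclopentadiene ring. Reading the drawing, Si6-C4 breaks and Si6-C5 forms on the five-membered ring. What height did the forecaster expect for that?

A: It reasoned that silyl groups should be among the best migrators in a shift of this kind. The forecaster thought that a large, polarisable silicon atom would help. It also judged the carbon-silicon bond to be long and relatively weak. In the forecaster's view, silicon should tolerate the partly hypervalent, three-centre situation of the bridge. From all of this it expected a low barrier.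

B: The ring also carries a substituent. C1 bears a methylene, and that methylene carries the ester group. What did the forecaster make of it?

A: The forecaster noted that C1 would stand outside the pair of reacting atoms. It reasoned that the methylene would insulate the ester from the ring. The group was thought to act only as a weak alkyl-type donor. The forecaster concluded that the transition state would be essentially symmetric and central.

B: What lengths would go with such a structure?

A: The silicon should stand roughly equidistant from C4 and C5. Each partial bond was expected to be stretched beyond a normal carbon-silicon single bond, and the breaking one should be marginally shorter than the forming one.

B: Now to the calculation. What does it give for the two carbon-silicon bonds at the ends of the path?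

A: The optimised reactant has an Si6-C4 distance of 1.93 Å at the reactant end of the path, and the optimised product has an Si6-C5 distance of 1.92 Å at the product end of the path.

B: And at the saddle point, taking the forming bond to begin with?

A: The computed structure has an Si6-C5 distance of 2.15 Å at the transition state. The forecast of 2.26 Å for Si6-C5 came out 0.11 Å too long, which counts as a hit.

B: The breaking bond?

A: Here the structure shows an Si6-C4 distance of 2.16 Å. The forecast of 2.22 Å for Si6-C4 came out 0.06 Å too long, which counts as a hit. For the bonding, charges are IAO charges and bond orders are Wiberg bond orders in the IAO basis, at B3LYP-D3(BJ)/def2-SVP.

B: The drawing has C4-C1 and C3-C7 each rising to a double bond, while C5-C3 and C7-C1 each drop to a single bond. What does the ring look like at the saddle point?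

A: The first pair shows a bond order of 1.32 for C4-C1 at the transition state and a bond order of 1.46 for C3-C7. The second pair shows a bond order of 1.33 for C5-C3 and a bond order of 1.40 for C7-C1.

B: And the two bonds to silicon?

A: The calculation has a bond order of 0.44 for Si6-C5 and a bond order of 0.42 for Si6-C4. Si6-C5 has made 52% of its change in bond order, and Si6-C4 has made 52% of its change in bond order. On average the two forming and breaking bonds stand at 52% of their change in bond order. The blind forecast that the transition state would be central holds: this is a central transition state.

B: Where does the charge sit on the three atoms involved?

A: The silicon atom carries 0.66 e on Si6 at the reactant end of the path and 0.68 e on Si6 at the transition state. The carbon that gives up the silicon has -0.36 e on C4 at the reactant end of the path and -0.24 e on C4 at the transition state. The carbon that receives it has -0.16 e on C5 at the reactant end of the path and -0.24 e on C5 at the transition state.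

B: That leaves the energy. How does the path run from end to end?

A: What follows is free energy (low modes after Grimme, 1 M) at M06-2X/def2-TZVP on geometries from B3LYP-D3(BJ)/def2-SVP in the gas phase wherever nothing else is named, with each barrier counted from the minimum at the reactant end of the path. The path has a single stage. The two ends are linked by a reaction energy of -0.1 kcal/mol in free energy (low modes after Grimme, 1 M) between the minima at the two ends of the path at M06-2X/def2-TZVP//B3LYP-D3(BJ)/def2-SVP in the gas phase.

B: How high is the climb?

A: The calculation gives a barrier in free energy (low modes after Grimme, 1 M) above the minimum at the reactant end of the path at M06-2X/def2-TZVP//B3LYP-D3(BJ)/def2-SVP in the gas phase that comes to 11.1 kcal/mol. The blind forecast of 15.0 kcal/mol for the barrier in free energy (low modes after Grimme, 1 M) above the minimum at the reactant end of the path at M06-2X/def2-TZVP//B3LYP-D3(BJ)/def2-SVP in the gas phase came out 3.9 kcal/mol too high.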